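`O=[C:9]=[C:2](Br)Br.C[C:6]#[CH:3]>>C[C:6]1=[CH:3][C:2](Br)(Br)[C:9]1=O`

`CC(=O)OC[C:2](COC(C)=O)=[C:9]=O.C[C:6]#[CH:3]>>CC(=O)OC[C:2]1(COC(C)=O)[C:9](=O)[C:6](C)=[CH:3]1`

Each of the two reactions drawn here, read from left to right, is a [2+2] cycloaddition of a ketene with an alkyne to a cyclobutenone.

In the bromo member and the acetoxymethyl member alike, the alkyne is propyne: C6 bears the methyl group, C3 bears the hydrogen, and a triple bond joins the two. Both ketenes also share one core, in which C9 carries the oxygen and is doubly bonded to C2. Two bonds form in each reaction, C2-C3 and C9-C6. C2-C9 drops to a single bond, C6-C3 goes from a triple to a double bond, and no bond of the drawing breaks. The one thing changed is the pair of groups on C2. The bromo member has two bromine atoms there. The acetoxymethyl member has two acetoxymethyl groups, each a methylene carbon joined to C2 on one side and, through an oxygen atom, to an acetyl group on the other. These groups sit directly on a reacting atom, C2, which is an end of the new bond C2-C3. Each product contains one four-membered ring of carbon atoms. In that ring, C9 is the carbonyl carbon, bonded to C2 and C6. C3 and C6 form the ring double bond, with the methyl group on C6. C2 is a saturated ring carbon that holds the pair of groups it carried in the ketene.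

The energies in both media rest on the geometries optimised in the gas phase; two barriers that lie 1.0 kcal/mol or less apart count as too close to call; the kind of energy and the level stay the same throughout: electronic energy, at B3LYP-D3(BJ)/def2-SVP; for either member a barrier is the height above the separated molecules.

In the gas phase the calculation gives 16.8 kcal/mol for the bromo member and 21.1 kcal/mol for the acetoxymethyl member; the bromo member's is the lower by 4.3 kcal/mol.

The bromo member comes to a barrier of 13.5 kcal/mol in a conductor-like polarizable continuum model of acetonitrile, the acetoxymethyl member to one of 20.7 kcal/mol; the bromo member's is the lower by 7.2 kcal/mol.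

The bromo member's barrier moves by -3.3 kcal/mol from the gas phase to the conductor-like model of acetonitrile, the acetoxymethyl member's by -0.4 kcal/mol; the gap between the two, counted as the acetoxymethyl member's barrier less the bromo member's, changes from +4.3 kcal/mol to +7.2 kcal/mol, by 2.9 kcal/mol.

For the 60 pairs counted in this class, which 53 reactions make up, barriers move by 1.7 kcal/mol in the median, gaps by 0.6 kcal/mol, each taken without its sign; in eight of ten pairs the gap moves by 1.4 kcal/mol at most; 50 of the pairs have a gap that is called in the gas phase: in the conductor-like model of acetonitrile the order is kept in 45 of these, turned round in none and too close to call in 5; this pair is one of those counted.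

Should a further pair of this class come up, what the gap is in the gas phase serves as the estimate in the conductor-like model of acetonitrile, and eight of ten stay within 1.4 kcal/mol of that; a barrier by itself moves by 1.7 kcal/mol in the median, at least twice as far as a gap (0.6 kcal/mol); how true the continuum model is lies outside these numbers.

For this pair the gap's move is 2.9 kcal/mol: beyond the 1.4 kcal/mol that covers eight cases of ten; the order of the two holds, with the bromo member the lower in the gas phase as in the conductor-like model of acetonitrile.

How often such an estimate holds was counted on some computed cases of the class; for further cases it may hold less often.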